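In `C[N-:2][N+:9]#[C:7]c1ccc(F)cc1.C[C:4]#[C:1]C(F)F>>C[n:2]1[n:9][c:7](-c2ccc(F)cc2)[c:4](C)[c:1]1C(F)F`, a methyl group sits on N2, a fluorophenyl ring on C7, a methyl group on C4 and a difluoromethyl group on C1. N2 bears a formal negative charge and N9 a formal positive one, with N9 triple-bonded to C7. C4 and C1 are the two ends of the other triple bond.

As drawn, from left to right, this step is a 1,3-dipolar cycloaddition of a nitrile imine to an alkyne.

Two new bonds are drawn, C7-C4 and N2-C1. The product carries a ring of five atoms: N2, N9, C7, C4 and C1.

What should the climb to that ring cost? The forecaster reasoned that the barrier should lie a little above a typical one. It thought both alkyne ends would be shielded by their substituents. It judged the pairing of C7 with the methyl-bearing C4 to be the less favoured one electronically. It also expected the aryl group on C7 to stabilise the dipole and so add to the barrier.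

And what should the step release? The forecaster argued that two pi bonds would be traded for two sigma bonds and a new ring. It expected the gain from that ring to outweigh the conjugation lost from the dipole.

How high is the barrier, then? The level is ωB97M-V/def2-TZVP//B3LYP-D3(BJ)/def2-SVP in the gas phase and the energies are given in electronic energy, unless something else is named; a barrier is counted from the complex of the two partners. For this saddle point the calculation finds a barrier of 10.5 kcal/mol in electronic energy above the complex of the two partners at ωB97M-V/def2-TZVP//B3LYP-D3(BJ)/def2-SVP in the gas phase. The blind forecast of 15.5 kcal/mol for the barrier in electronic energy above the complex of the two partners at ωB97M-V/def2-TZVP//B3LYP-D3(BJ)/def2-SVP in the gas phase was 5.0 kcal/mol too high.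

Does that figure depend on the kind of energy? With zero-point energy included, the calculation reports a barrier of 10.8 kcal/mol in electronic energy with zero-point energy above the complex of the two partners at ωB97M-V/def2-TZVP//B3LYP-D3(BJ)/def2-SVP in the gas phase. Enthalpy comes next, with a barrier of 9.7 kcal/mol in enthalpy above the complex of the two partners at ωB97M-V/def2-TZVP//B3LYP-D3(BJ)/def2-SVP in the gas phase. Turning to free energy, the harmonic treatment yields a barrier of 14.7 kcal/mol in free energy (harmonic, 1 atm) above the complex of the two partners at ωB97M-V/def2-TZVP//B3LYP-D3(BJ)/def2-SVP in the gas phase.

The treatment of low modes after Grimme gives each vibration an entropy between that of a harmonic oscillator and that of a free rotor, the softer the vibration the closer to the rotor, while zero-point energy and enthalpy stay harmonic. That treatment yields a barrier of 12.9 kcal/mol in free energy (low modes after Grimme, 1 atm) above the complex of the two partners at ωB97M-V/def2-TZVP//B3LYP-D3(BJ)/def2-SVP in the gas phase. The other standard state gives a barrier of 14.7 kcal/mol in free energy (harmonic, 1 M) above the complex of the two partners at ωB97M-V/def2-TZVP//B3LYP-D3(BJ)/def2-SVP in the gas phase and, with the low modes handled after Grimme, a barrier of 12.9 kcal/mol in free energy (low modes after Grimme, 1 M) above the complex of the two partners at ωB97M-V/def2-TZVP//B3LYP-D3(BJ)/def2-SVP in the gas phase.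

What does the level of theory do to the electronic barrier? Keeping the structures of the saddle point and of the minima on both sides as B3LYP-D3(BJ)/def2-SVP gave them, the barrier in electronic energy above the complex of the two partners in the gas phase is 8.8 kcal/mol at B3LYP-D3(BJ)/def2-SVP, 11.0 kcal/mol at M06-2X/6-311+G(d,p), 8.2 kcal/mol at PBE0-D3(BJ)/def2-SVP, 12.2 kcal/mol at ωB97X-D/def2-TZVP and 10.5 kcal/mol at ωB97M-V/def2-TZVP. Each alternative can also be held against the level that produced the geometries. Set against B3LYP-D3(BJ)/def2-SVP, M06-2X/6-311+G(d,p)//B3LYP-D3(BJ)/def2-SVP raises the barrier, counted from the complex of the two partners, by 2.2 kcal/mol, both in electronic energy in the gas phase. Next, set against B3LYP-D3(BJ)/def2-SVP, PBE0-D3(BJ)/def2-SVP//B3LYP-D3(BJ)/def2-SVP moves the barrier, counted from the complex of the two partners, by 0.6 kcal/mol, which counts as about the same, both in electronic energy in the gas phase. Then, set against B3LYP-D3(BJ)/def2-SVP, ωB97X-D/def2-TZVP//B3LYP-D3(BJ)/def2-SVP raises the barrier, counted from the complex of the two partners, by 3.4 kcal/mol, both in electronic energy in the gas phase.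

What remains is the surrounding medium. Going from the gas phase to a conductor-like polarizable continuum model of acetonitrile at B3LYP-D3(BJ)/def2-SVP, in electronic energy, moves the barrier, counted from the complex of the two partners, by 0.5 kcal/mol, which counts as about the same. In the second model of that solvent, going from the gas phase to the SMD (solvation model based on density) continuum model of acetonitrile at B3LYP-D3(BJ)/def2-SVP, in electronic energy, moves the barrier, counted from the complex of the two partners, by 0.8 kcal/mol, which counts as about the same. Going from the gas phase to a conductor-like polarizable continuum model of toluene at B3LYP-D3(BJ)/def2-SVP, in electronic energy, moves the barrier, counted from the complex of the two partners, by 0.3 kcal/mol, which counts as about the same. Finally, going from the gas phase to the SMD (solvation model based on density) continuum model of toluene at B3LYP-D3(BJ)/def2-SVP, in electronic energy, moves the barrier, counted from the complex of the two partners, by 0.8 kcal/mol, which counts as about the same.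

Where does the step lead? The path ends with a reaction energy in electronic energy between the minima at the two ends of the path at B3LYP-D3(BJ)/def2-SVP in the gas phase that comes to -102.5 kcal/mol. It also shows a reaction energy in electronic energy between the minima at the two ends of the path at ωB97M-V/def2-TZVP//B3LYP-D3(BJ)/def2-SVP in the gas phase that comes to -106.2 kcal/mol. The blind forecast of -66.0 kcal/mol for the reaction energy in electronic energy between the minima at the two ends of the path at ωB97M-V/def2-TZVP//B3LYP-D3(BJ)/def2-SVP in the gas phase was 40.2 kcal/mol too high.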